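What bonds change when this diazo ester meets this imine, and how much should I allow on its barrier?

Let us begin with the groups that sit at the reacting atoms, reading the reaction as drawn: `COC(=O)[CH:8]=[N+:7]=[N-:3].C/[CH:2]=[N:6]/C>>COC(=O)[C@H:8]1[N:7]=[N:3][N:6](C)[C@H:2]1C`.

As drawn, from left to right, this step is a 1,3-dipolar cycloaddition of a diazo compound to an imine.

The diazo compound is `COC(=O)[CH:8]=[N+:7]=[N-:3]`. Its carbon, C8, carries one hydrogen and a methyl ester group, whose carbonyl carbon is bonded directly to C8. C8 is double-bonded to N7, which carries a formal positive charge, and N7 is double-bonded to the terminal N3, which carries a formal negative charge. Neither nitrogen bears any other group.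

The imine is `C/[CH:2]=[N:6]/C`. Its carbon, C2, carries one hydrogen and a methyl group, and its nitrogen, N6, carries a methyl group. C2 and N6 are joined by a double bond, and the two methyl groups stand on opposite sides of it as drawn.

Now take the changes one at a time. Two bonds form: C8-C2 forms between the diazo carbon and the imine carbon, and N3-N6 forms between the terminal nitrogen and the imine nitrogen. C8-N7 drops to a single bond, and C2-N6 drops to a single bond.

The product, `COC(=O)[C@H:8]1[N:7]=[N:3][N:6](C)[C@H:2]1C`, has a new five-membered ring of C8, N7, N3, N6 and C2, and it carries no formal charges. In that ring C8 keeps the ester group, C2 and N6 keep their methyl groups, and C8 and C2 are both stereocentres.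

The geometries come from B3LYP-D3(BJ)/def2-SVP; the barriers, electronic energies in the gas phase, count from the separated molecules. At B3LYP-D3(BJ)/def2-SVP this step's barrier is 20.7 kcal/mol, at ωB97M-V/def2-TZVP 24.2 kcal/mol: a move by +3.5 kcal/mol. Of its class 46 steps are computed alike: for them that move has a median of +3.2 kcal/mol, and eight of ten lie between +1.9 kcal/mol and +4.0 kcal/mol: this step lies inside that span. In eight of ten or more of these steps the class's median, added to the barrier at B3LYP-D3(BJ)/def2-SVP, gave the barrier at ωB97M-V/def2-TZVP to within 1.3 kcal/mol: on a next step of the class computed alike allow for that much. On this step itself 20.7 kcal/mol with the median added gives 23.9 kcal/mol, 0.3 kcal/mol from the 24.2 kcal/mol at ωB97M-V/def2-TZVP: within that allowance; taken as it is, the barrier at B3LYP-D3(BJ)/def2-SVP misses that at ωB97M-V/def2-TZVP by 3.5 kcal/mol; this step is itself among the 46 steps counted.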